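Let us look at what is on the board before anything else. We have an azide, `N#CC[N:9]=[N+:3]=[N-:1]`, and an alkyne that carries a pentafluorophenyl ring, `C#Cc1c(F)c(F)c(F)c(F)c1F`. The azide's nitrogen chain runs N9, N3, N1, and N9 carries a cyanomethyl group. In the second azide, `C[Si](C)(C)[N:9]=[N+:3]=[N-:1]`, a trimethylsilyl group stands in that place, and the alkyne stays as it is. The one change sits directly on N9, an atom that takes on a new bond. Written out for the cyanomethyl member, the reaction is `N#CC[N:9]=[N+:3]=[N-:1].Fc1c(F)c(F)c([C:8]#[CH:4])c(F)c1F>>N#CC[n:9]1[n:3][n:1][c:8](-c2c(F)c(F)c(F)c(F)c2F)[cH:4]1`. Two bonds form: N9-C4 at the alkyne carbon that carries hydrogen, and N1-C8 at the carbon that carries the ring. A five-membered ring closes.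

What would one expect from these structures alone? The forecaster reasoned that the pentafluorinated ring would make the alkyne strongly electron-poor. It reasoned that the azide's occupied orbital should donate into the alkyne's empty orbital, and that anything raising the azide's orbital should lower the barrier. The forecaster argued that the cyano group would pull density from the azide and make it a poorer nucleophile. The forecaster reasoned that silicon would do the opposite and enrich the azide. The forecaster judged the difference to be mainly inductive, and it concluded that the trimethylsilyl azide should have the lower barrier. It reasoned that moderate inductive effects would set the size of the gap.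

Before we write any energy, the setting, unless another is named: electronic energy, ωB97M-V/def2-TZVP//B3LYP-D3(BJ)/def2-SVP, the gas phase, with a barrier measured from the separated molecules. The blind forecast that the trimethylsilyl member would have the lower barrier does not hold: the barrier in electronic energy above the separated molecules at ωB97M-V/def2-TZVP//B3LYP-D3(BJ)/def2-SVP in the gas phase for the cyanomethyl member, 19.3 kcal/mol, is lower than that for the trimethylsilyl member, 20.8 kcal/mol. As for the size of the gap, the blind forecast of 2.0 kcal/mol for the gap by which the trimethylsilyl member would lie below the other, both barriers taken in electronic energy above the separated molecules at ωB97M-V/def2-TZVP//B3LYP-D3(BJ)/def2-SVP in the gas phase, came out 3.5 kcal/mol too large. Set side by side, the barrier in electronic energy above the separated molecules at ωB97M-V/def2-TZVP//B3LYP-D3(BJ)/def2-SVP in the gas phase of the trimethylsilyl member lies 1.5 kcal/mol above that of the cyanomethyl member. Next to that stands another pair of barriers: the barrier in electronic energy above the separated molecules at B3LYP-D3(BJ)/def2-SVP in the gas phase for the trimethylsilyl member, 15.8 kcal/mol, is higher than that for the cyanomethyl member, 13.9 kcal/mol.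

We turn to the two transition states. Charges are IAO charges and bond orders are Wiberg bond orders in the IAO basis, at B3LYP-D3(BJ)/def2-SVP. Our question goes to N9-C4, the new bond on the atom that carries the group. N9-C4 at the transition state of the cyanomethyl member, 2.11 Å, is longer than that bond at the transition state of the trimethylsilyl member, 2.06 Å. Now the other new bond, and the two alkyne carbons. The two members are about the same in the N1-C8 distance, the charge on C4 and the charge on C8, all at the transition state. Inside one member, N9-C4 at the transition state of the cyanomethyl member, 2.11 Å, is shorter than N1-C8, 2.29 Å. In the other, N9-C4 at the transition state of the trimethylsilyl member, 2.06 Å, is shorter than N1-C8, 2.27 Å. Where on the path do these structures sit? The transition state is early in both members.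

Let us write the two products, `N#CCn1cc(-c2c(F)c(F)c(F)c(F)c2F)nn1` and `C[Si](C)(C)n1cc(-c2c(F)c(F)c(F)c(F)c2F)nn1`. At that end of the step, the reaction energy in electronic energy between the separate, relaxed molecules of the two sides at ωB97M-V/def2-TZVP//B3LYP-D3(BJ)/def2-SVP in the gas phase for the cyanomethyl member, -73.1 kcal/mol, is lower than that for the trimethylsilyl member, -68.3 kcal/mol.

Now the charges on the two outer nitrogens of the azide unit. On the atom that carries the group, the charge on N9 at the transition state of the trimethylsilyl member, -0.42 e, is more negative than that at the transition state of the cyanomethyl member, -0.19 e. At the other end of the chain, the charge on N1 at the transition state of the trimethylsilyl member, -0.17 e, is more negative than that at the transition state of the cyanomethyl member, -0.12 e. Does the charge on N1 go along with the barrier here?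

In this pair the lower barrier in electronic energy above the separated molecules at ωB97M-V/def2-TZVP//B3LYP-D3(BJ)/def2-SVP in the gas phase goes with the less negative charge on N1 at the transition state.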